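Bonds to make and break, read off the drawing: `O=[N+]([O-])c1cccc([N:2]=[N+:9]=[N-:6])c1.C[C:5]#[CH:4]>>C[c:5]1[n:6][n:9][n:2](-c2cccc([N+](=O)[O-])c2)[cH:4]1`. The step drawn here, read from left to right, is a 1,3-dipolar cycloaddition of an azide to an alkyne. Two bonds form. N2-C4 joins the aryl-bearing nitrogen of the azide to the hydrogen-bearing carbon of the alkyne, and N6-C5 joins the terminal nitrogen of the azide to the methyl-bearing carbon. On the break side, no pair of atoms comes apart: C4-C5 is drawn as a triple bond in the alkyne and stands as a ring bond in the product. The azide is `[N-:6]=[N+:9]=[N:2]c1cccc([N+](=O)[O-])c1`, a benzene ring with a chain of three nitrogens on one carbon and a nitro group meta to that carbon. In the chain, N2 is bonded to the benzene ring, N9 is the central nitrogen with a formal plus charge, and N6 is the end nitrogen with a formal minus charge. The alkyne is propyne, `[CH:4]#[C:5]C`, with C4 as its terminal carbon. Neither N9 nor N6 has a formal charge in the product, `C[c:5]1[cH:4][n:2](-c2cccc([N+](=O)[O-])c2)[n:9][n:6]1`. That product has a five-membered ring of three adjacent nitrogens and two carbons. Its two substituted ring atoms, N2 with the aryl group and C5 with the methyl group, are separated by C4 on one side and by N9 and N6 on the other.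

Every structure stays as optimised in the gas phase; a solvent model changes the energy alone; all barriers rest on electronic energies from B3LYP-D3(BJ)/def2-SVP; a barrier is counted from the separated molecules. For this step the calculation gives a barrier of 16.8 kcal/mol in a conductor-like polarizable continuum model of acetonitrile and of 15.8 kcal/mol in the SMD (solvation model based on density) continuum model of acetonitrile, a shift of -1.0 kcal/mol with the change of model. With 465 steps of this class counted, this change of model moves the barrier by -1.1 kcal/mol in the median; -1.3 kcal/mol to -0.8 kcal/mol covers eight of ten steps; this step is one of the counted; it lies within that span. With a further step of the class in view, the estimate of the barrier in the SMD model of acetonitrile is the value in the conductor-like model of acetonitrile less 1.1 kcal/mol, the margin being 0.3 kcal/mol, the span's greatest distance from the median; that margin is on the change of model alone. Carried out on this step, the rule gives 16.8 kcal/mol less 1.1 kcal/mol, that is 15.7 kcal/mol, and the calculation in the SMD model of acetonitrile has 15.8 kcal/mol, a distance of 0.1 kcal/mol, inside the margin; the barrier in the conductor-like model of acetonitrile, left as it is, lies 1.0 kcal/mol from the value computed in the SMD model of acetonitrile.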